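`CO[CH2:9][CH2:1][O:8][CH:2]=[O:6]`

H9-O6 has to form, and H9-C9 and C1-O8 have to break, in `CO[CH2:9][CH2:1][O:8][CH:2]=[O:6]>>CO[CH:9]=[CH2:1].[O:8]=[CH:2][OH:6]`. The step drawn here, read from left to right, is an ester pyrolysis (syn elimination of an acid from a carboxylic or carbonic ester).

The reactant, `CO[CH2:9][CH2:1][O:8][CH:2]=[O:6]`, is a formate ester. Its formyl carbon C2 carries one hydrogen, the carbonyl oxygen O6 and the ester oxygen O8. On its other side O8 is joined to C1, a methylene carbon, and C1 is joined to C9, a second methylene carbon. C9 carries H9, one further hydrogen and a methoxy group. C9 and O6 are not bonded to each other in the reactant: four bonds along the chain separate them, through C1, O8 and C2.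

The single molecule gives two products. H9-C9 breaks at the carbon that bears the methoxy group, and H9-O6 forms at the carbonyl oxygen. C1-O8 breaks, which parts the two-carbon chain from the formyl group. C9-C1 rises to a double bond, and the product `[CH2:1]=[CH:9]OC`, methyl vinyl ether, has the methoxy group and one hydrogen on C9 and two hydrogens on C1. O8-C2 rises to a double bond and C2-O6 drops to a single bond; in the product `[O:8]=[CH:2][OH:6]`, formic acid, O8 is the carbonyl oxygen and O6 bears the former H9. The methyl group and the hydrogen on C2 take no part in the bond changes as drawn. At the saddle point the reacting atoms form a ring of six atoms: C9, H9, O6, C2, O8 and C1.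

Electronic energies in the gas phase, barriers from the reactant at its lowest located minimum; both levels on geometries from B3LYP-D3(BJ)/def2-SVP. Between M06-2X/def2-TZVP and ωB97M-V/def2-TZVP this step's barrier moves by -2.8 kcal/mol: from 57.5 kcal/mol to 54.7 kcal/mol. Of its class 48 steps are computed alike: for them that move has a median of -2.4 kcal/mol, and eight of ten lie between -2.8 kcal/mol and -1.7 kcal/mol: this step lies at the lower edge of that span. Add the class's median to a barrier at M06-2X/def2-TZVP: in eight of ten or more of these steps the sum lay within 0.7 kcal/mol of the barrier at ωB97M-V/def2-TZVP; on a next step of the class allow for as much. Tried on this step: 55.1 kcal/mol expected, 54.7 kcal/mol found at ωB97M-V/def2-TZVP: off by 0.4 kcal/mol, inside the allowance.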